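The bonds to be made and broken can be read straight off the drawn reaction, `C[C:3](C)=[S+:8][O-:4].COc1cccc([C:7]#[CH:5])c1>>COc1cccc([C:7]2=[CH:5][O:4][S:8][C:3]2(C)C)c1`. As drawn, from left to right, this step is a 1,3-dipolar cycloaddition of a sulfine (a thiocarbonyl oxide) to an alkyne. Two bonds are new on the product side, C3-C7 and O4-C5. The drawing has no bond that is gone outright, and each of two multiple bonds gives up one bond: C3-S8 drops to a single bond, and the triple bond C7-C5 becomes a double bond.

On the left stand two molecules. In the sulfine, C3 carries two methyl groups and a double bond to S8, and S8 is bonded to O4. The drawing puts a positive formal charge on S8 and a negative formal charge on O4. The alkyne has its triple bond at the end of the chain: C5 carries one hydrogen, and C7 carries a benzene ring. A methoxy group stands on that ring, meta to the carbon that bears C7.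

On the right stands one neutral molecule with no formal charges, and every atom of both partners is in it. Its new ring has five atoms: C3, C7, C5, O4 and S8, with sulfur and oxygen as neighbours. In this ring, C3 has four carbon or sulfur partners and no hydrogen, the two methyl groups being among them. C7 bears the methoxy-substituted benzene ring, and C5 bears its hydrogen and O4.

The geometries come from B3LYP-D3(BJ)/def2-SVP and stay the same at both levels; a reaction energy is the difference between the separate, relaxed molecules of the two sides; electronic energies in the gas phase are used throughout. This step's reaction energy reads -56.4 kcal/mol at B3LYP-D3(BJ)/def2-SVP and -37.8 kcal/mol at B3LYP-D3(BJ)/def2-TZVP; that is a shift of +18.6 kcal/mol. Over 679 counted steps of this class, the median shift is +19.0 kcal/mol and eight of ten fall between +17.7 kcal/mol and +20.7 kcal/mol; this step is among those counted and lies inside that span. As to a further step of the class, the estimate of the reaction energy at B3LYP-D3(BJ)/def2-TZVP is the value at B3LYP-D3(BJ)/def2-SVP plus 19.0 kcal/mol, with a margin of 1.7 kcal/mol (how far the span above reaches from its median); that margin is on the change of level alone. For this step the rule yields -56.4 kcal/mol plus 19.0 kcal/mol, that is -37.4 kcal/mol; the calculation at B3LYP-D3(BJ)/def2-TZVP has -37.8 kcal/mol, 0.4 kcal/mol away, inside the margin.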